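Before trusting any barrier, look at what is drawn. The reactant `c1ccc(C/[CH:8]=[CH:7]\[O:1][CH2:3][CH:9]=[CH2:4])cc1` is an open chain. O1 sits between the vinylic carbon C7 and the methylene carbon C3. C7 is doubly bonded to C8, and C8 carries a benzyl group. On the far side of the oxygen, C3 is joined to C9, and C9 is doubly bonded to the terminal methylene C4. The phenyl ring is kept apart from the reacting atoms by its own methylene carbon.

The product `c1ccc(C[C@@H:8]([CH2:4][CH:9]=[CH2:3])[CH:7]=[O:1])cc1` tells which bonds have to change. C8-C4 forms. O1-C3 breaks. C7-O1 rises to a double bond, which gives the aldehyde group. C3-C9 rises to a double bond, and this is the new terminal alkene. C8-C7 drops to a single bond, and C9-C4 drops to a single bond. C8, now bearing the benzyl, allyl and formyl groups and one hydrogen, is a stereocentre in the product. At the saddle point the reacting atoms form a ring of six atoms, in a chair shape.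

What has to be settled before a number means anything? One must know the kind of energy, the starting point of the count, and the level at which the structures were optimised. On these matters, what follows is electronic energy at B3LYP-D3(BJ)/def2-SVP in the gas phase wherever nothing else is named, with each barrier counted from the reactant at its lowest located minimum. The saddle point and the minima on both sides were optimised at that level; every other level named below is a single point on those geometries.

How high is the barrier, and what does each level make of it? In answer, on the geometries optimised at B3LYP-D3(BJ)/def2-SVP, the saddle point's and those of the minima on both sides, the barrier in electronic energy above the reactant at its lowest located minimum in the gas phase comes to 26.0 kcal/mol at B3LYP-D3(BJ)/def2-SVP, 24.6 kcal/mol at B3LYP-D3(BJ)/def2-TZVP, 27.5 kcal/mol at PBE0-D3(BJ)/def2-TZVP and 31.2 kcal/mol at ωB97M-V/def2-TZVP.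

What is the reaction energy of the step? At the geometry's own level the calculation finds a reaction energy of -18.2 kcal/mol in electronic energy between the separate, relaxed molecules of the two sides at B3LYP-D3(BJ)/def2-SVP in the gas phase. Keeping to the order of levels used for the barriers, next comes a reaction energy of -18.0 kcal/mol in electronic energy between the separate, relaxed molecules of the two sides at B3LYP-D3(BJ)/def2-TZVP//B3LYP-D3(BJ)/def2-SVP in the gas phase. The third entry is a reaction energy of -18.8 kcal/mol in electronic energy between the separate, relaxed molecules of the two sides at PBE0-D3(BJ)/def2-TZVP//B3LYP-D3(BJ)/def2-SVP in the gas phase. The fourth is a reaction energy of -19.3 kcal/mol in electronic energy between the separate, relaxed molecules of the two sides at ωB97M-V/def2-TZVP//B3LYP-D3(BJ)/def2-SVP in the gas phase.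

A sceptic's remaining question concerns the barrier alone: by how much, and in which direction, does each single-point level differ from the level of the geometry? To begin with, set against B3LYP-D3(BJ)/def2-SVP, B3LYP-D3(BJ)/def2-TZVP//B3LYP-D3(BJ)/def2-SVP lowers the barrier, counted from the reactant at its lowest located minimum, by 1.4 kcal/mol, both in electronic energy in the gas phase. Then, set against B3LYP-D3(BJ)/def2-SVP, PBE0-D3(BJ)/def2-TZVP//B3LYP-D3(BJ)/def2-SVP raises the barrier, counted from the reactant at its lowest located minimum, by 1.6 kcal/mol, both in electronic energy in the gas phase. Finally, set against B3LYP-D3(BJ)/def2-SVP, ωB97M-V/def2-TZVP//B3LYP-D3(BJ)/def2-SVP raises the barrier, counted from the reactant at its lowest located minimum, by 5.2 kcal/mol, both in electronic energy in the gas phase.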